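How close can anyone get to the barrier and the key bond lengths of this step from the structures alone?

Let us begin with what the forecaster could see: the drawn structures, the bonds that change, the level, the medium and what was asked; it saw no number of the calculation. The step as drawn is `C1COc2c(O1)cc(cc2)-c1ccccc1[CH:9]=[O:1].[N:5]1([C:6]2=[CH:10]COCC2)[C@H]([C:8](=O)[OH:7])CCC1>>c1cc(c(-c2ccc3OCCOc3c2)cc1)[C@@H:9]([C@@H:10]1COCC/[C:6]1=[N+:5]1/CCC[C@H]1[C:8](=O)[O-:7])[OH:1]`. As drawn, the step is an addition of a proline enamine to an aldehyde.

Read the labels with me. On the substrate, C9 is the aldehyde carbon and carries O1. On the pyranone proline enamine, N5 is bonded to C6, a double bond joins C6 to C10, and H7 sits on O7 of the acid group. The carbon-carbon double bond of the enamine lies in a six-membered ring with one ring oxygen. Between reactants and product, C9-C10 forms, O1-H7 forms and H7-O7 breaks. C6-C10 becomes single, N5-C6 turns into a double bond and O1-C9 turns into a single bond. The product carries a positive charge on N5 and a negative charge on O7.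

Now take the forecaster's reasoning. The forecaster pictured one cyclic and concerted transition state, and it reasoned that C10 would attack C9 as the acid handed H7 to O1. The forecaster reasoned that lone-pair donation from nitrogen would make C10 a good nucleophile. It judged that conjugation with the arene and the ortho aryl group would make the aldehyde a less eager electrophile than an aliphatic one. It thought the acid would activate the carbonyl strongly, and it assumed that little reorganisation would be needed beyond bringing C9 and C10 close. In the gas phase the forecaster expected charge separation to be penalised, but it reasoned that a compact ion pair and the proton transfer would soften that penalty. From these points the forecaster inferred its figure for the barrier.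

For the saddle point the forecaster expected a carbon-carbon bond at an early to central stage, and it guessed a C9-C10 length to match. The forecaster expected H7 to stretch away from O7 as alkoxide character grew. It reasoned that the poor stability of the carboxylate-iminium pair in the gas phase would keep the transfer short of complete, and it expected H7-O7 to be stretched beyond a normal hydroxyl bond.

Now to the calculation. The source of both geometries and energies is OrbMol v2 (a neural network potential). Gas-phase electronic energy is meant, counted from the complex of both partners.

For this step the calculation returns a barrier of 12.9 kcal/mol. The blind forecast of 13.0 kcal/mol for the barrier was 0.1 kcal/mol too high. The energy balance of the step comes to a reaction energy of 0.3 kcal/mol from one end of the path to the other. Only one starting conformer and arrangement of the partners was followed.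

Next come the bonds themselves. GFN2-xTB yielded the Wiberg bond orders. The two new bonds appear as C9-C10 with a bond order of 0.45 at the saddle and O1-H7 with a bond order of 0.22. The bond that breaks stands with H7-O7 with a bond order of 0.61. The enamine unit has C6-C10 with a bond order of 1.31 and N5-C6 with a bond order of 1.40. The aldehyde and acid groups have O1-C9 with a bond order of 1.40 and O7-C8 with a bond order of 1.27.

The lengths come next, beginning with the new carbon-carbon bond, which has a C9-C10 length of 1.58 Å at the path's end and a C9-C10 distance of 1.95 Å at the saddle. The forecast of 1.95 Å for C9-C10 proved right to the printed digit. The new bond to hydrogen has O1-H7 measuring 0.99 Å at the path's product end and an O1-H7 distance of 1.40 Å at the saddle point. The acid's bond to hydrogen has H7-O7 at 0.98 Å at the reactant end and an H7-O7 distance of 1.07 Å at the saddle. The guess of 1.15 Å for H7-O7 was 0.08 Å too long. The potential mimics ωB97M-V/def2-TZVPD. To match DFT on steps of this kind, the energy of the saddle point was lowered by three tenths of a kcal/mol. The electronic energies hold no zero-point energy, while a hydrogen moves in this step.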